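`Cl[C:5]#[N+:6][O-:8].C[Si](C)(C)/[CH:4]=[CH:3]\C`

The ring in which the bonds change has five atoms: C5, N6, O8, C3 and C4. Three of them come from one molecule and two from the other. The first molecule is `Cl[C:5]#[N+:6][O-:8]`, a short chain of four heavy atoms: chlorine on C5, C5 triple-bonded to N6, and N6 bonded to O8. N6 carries a formal positive charge and O8 a formal negative charge, and the molecule is neutral overall. C5 and O8 are the two ends of the three-atom unit that enters the ring. The second molecule is `C[Si](C)(C)/[CH:4]=[CH:3]\C`, a propene with a trimethylsilyl group on its end carbon. Its double bond runs between C4 and C3. C4 carries the trimethylsilyl group and one hydrogen; C3 carries a methyl group and one hydrogen. The trimethylsilyl and methyl groups stand on the same side of that double bond as drawn.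

Two bonds form in this step. C5-C4 forms, joining the carbon with the chlorine to the carbon with the trimethylsilyl group. O8-C3 forms, joining the oxygen to the carbon with the methyl group. C5-N6 drops to a double bond, and C4-C3 drops to a single bond.

The product is `C[Si](C)(C)[C@@H:4]1[C:5](Cl)=[N:6][O:8][C@@H:3]1C`, a five-membered ring with an oxygen and a nitrogen side by side. Going round it: C5 holds the chlorine and lies between C4 and N6; N6 is bonded to O8; O8 is bonded to C3. C3 holds the methyl group and its hydrogen. C4 holds the trimethylsilyl group and its hydrogen, and lies between C3 and C5. As drawn, the methyl and trimethylsilyl groups stand cis on the ring.

As drawn, this reaction is a 1,3-dipolar cycloaddition of a nitrile oxide to an alkene; a card of that class is counted over 43 such reactions that we have computed ourselves, each with a path that joins its two ends; all of them pair a nitrile oxide with a (Z)-1,2-disubstituted alkene, and vary in the group on the nitrile oxide's carbon and in the (Z) group across the double bond from the methyl group. The level is ωB97M-V/def2-TZVP//B3LYP-D3(BJ)/def2-SVP in the gas phase, the energies are electronic, and a barrier counts from the separated molecules. The card's barriers have a median of 10.3 kcal/mol; eight of ten lie between 7.0 kcal/mol and 14.9 kcal/mol. With each member left out in turn, the median of the others misses its barrier by 2.7 kcal/mol on the mean and comes within two kcal/mol for 37% of them. The card's estimate for this reaction, made without it, comes to 10.3 kcal/mol. Its calculated barrier is 7.1 kcal/mol. Among the card's barriers this one lies at the lower edge of the span that holds eight of ten. At 3.2 kcal/mol too high, the estimate's miss is about as large as the card's mean error of 2.7 kcal/mol. At the saddle point, for C5-C4 the card's middle eight tenths run from 2.18 Å to 2.34 Å, the card's estimate is 2.24 Å, the calculated length 2.36 Å; for O8-C3 the card's middle eight tenths run from 2.32 Å to 2.65 Å, the card's estimate is 2.48 Å, the calculated length 2.42 Å. Judged by how far the bond changes have come, the transition state is early.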